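Which bonds change, and between which atoms, in the step `Fc1cccc([N:2]=[N+:4]=[N-:9])c1.N#C[C:5](C#N)=[CH2:8]>>N#C[C:5]1(C#N)[N:9]=[N:4][N:2](c2cccc(F)c2)[CH2:8]1`, and where does the barrier of this step stand among those of its class? The step drawn here, read from left to right, is a 1,3-dipolar cycloaddition of an azide to an alkene. Two bonds have to be made, N2-C8 and N9-C5, and the drawing marks none as broken. The first molecule is an aryl azide: a benzene ring carries the azide group through N2 and a fluorine atom meta to it. Along the azide chain, N2 is bonded to the central atom N4, which bears the formal positive charge, and N4 is bonded to the end atom N9, which bears the formal negative charge. The second molecule is an alkene whose two carbons are C5 and C8. C5 carries two cyano groups and no hydrogen, and C8 is a methylene end with two hydrogens. In the new bonds, N2, the nitrogen that holds the aryl ring, joins the methylene carbon C8, and the end atom N9 joins C5, the carbon with the two cyano groups. C8-C5 drops to a single bond, and so does N2-N4. The product is a five-membered ring in the sequence C5, N9, N4, N2, C8, with a double bond drawn between N9 and N4 and no formal charges. A barrier is counted from the separated molecules; the barriers told here are electronic energies, all at B3LYP-D3(BJ)/def2-SVP; nothing was optimised in a solvent model: the gas-phase geometries are kept, and the energy in such a model is computed on them as they are. This step has a barrier of 11.0 kcal/mol in the gas phase and one of 10.0 kcal/mol in a conductor-like polarizable continuum model of toluene; the shift with the change of medium is -1.0 kcal/mol. Taking the 759 counted steps of the class together, eight of ten shifts lie from +0.4 kcal/mol to +1.6 kcal/mol, around a median of +0.9 kcal/mol; this step belongs to those counted and lies below that span. Where a further step of this class comes in, its barrier in the gas phase plus 0.9 kcal/mol stands for the one in the conductor-like model of toluene, the margin being 0.7 kcal/mol, the farthest that the span runs from its median; the margin is on the shift alone, not on how true the continuum model is; more than half of the median shift is margin here (0.7 kcal/mol of 0.9 kcal/mol): the direction carries to a further step, the size much less so. Taking this step as the case, 11.0 kcal/mol plus 0.9 kcal/mol is 11.9 kcal/mol; in the conductor-like model of toluene the calculation finds 10.0 kcal/mol, and that leaves 1.9 kcal/mol, outside the margin; without the 0.9 kcal/mol of the rule the gap is 1.0 kcal/mol, the smaller of the two: here the 0.9 kcal/mol takes the estimate further off.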